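A: Start with the drawn reactant, `C/[C:8](N)=[C:4](/C)N[CH:7]=O`. C8 and C4 are the two carbons of the double bond. C8 carries a methyl group and a free amino group. C4 carries a methyl group and the nitrogen of a formamide, and that nitrogen leads on to C7, the formyl carbon, which bears an oxygen and H7.

B: And the product?

A: `C[CH:8](N)[C:4]1(C)N[C:7]1=O`. C4-C7 forms, so C4, the nitrogen and C7 make a three-membered ring with the carbonyl oxygen outside it. C7-H7 breaks, C8-H7 forms, and C4-C8 drops to a single bond. The reacting atoms C4, C7, H7 and C8 form a ring of four atoms at the transition state.

B: What would one say from the drawings alone?

A: A forecaster reasoned that C4 would attack C7 as the opening move. It thought that only then could C8 pull H7 away from C7. From this the forecaster concluded that the path would run in two stages through a single saddle point.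

B: And within the hydrogen transfer?

A: The forecaster argued that the formyl bond to H7 should stretch considerably while the new bond to C8 would still be unbuilt. Breaking was expected to run ahead of making.

B: Position and height of the saddle point?

A: The forecaster judged that the small-ring product should be costly, and it reasoned that the transition state would therefore be late. It expected the barrier to reflect the loss of the formyl bond to hydrogen, the disturbed conjugation and the cost of the ring.

B: Then to the calculation. Conventions, please.

A: For the energies, the level is B3LYP-D3(BJ)/def2-SVP in the gas phase and the energies are given in electronic energy, unless something else is named; a barrier is counted from the minimum at the reactant end of the path. For the electronic descriptors, the charges are IAO charges and the bond orders are of Wiberg's kind, in the IAO basis.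

B: Where do the atoms stand at the start of the stretch? I would look at the distance from C4 to C7 and at how remote H7 is from C8.

A: 2% into the stretch of the path in which the bonds change, the electronic energy at B3LYP-D3(BJ)/def2-SVP in the gas phase stands at 46.7 kcal/mol above the minimum at the reactant end of the path; C8-H7 is 2.47 Å long (bond order 0.01), C4-C7 is 2.06 Å long (0.15), C7-H7 is 1.13 Å long (0.88).

B: Next I would go straight to the top and look at all three bonds again, H7 above all.

A: 69% into that stretch the energy stands at 88.5 kcal/mol; C8-H7 is 1.63 Å long (bond order 0.30), C4-C7 is 1.55 Å long (0.74), C7-H7 is 1.33 Å long (0.53).

B: That point is the saddle itself?

A: Yes: the transition state lies at 69% of the stretch of the path in which the bonds change. On its character, the blind forecast that the transition state would be late does not hold: judged by how far the bond changes have come, the transition state is central.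

B: Which bond moves when? Take the carbon-carbon bond against the hydrogen's new bond.

A: Along the path C4-C7 changes before C8-H7. Likewise, along the path C7-H7 lags behind C4-C7.

B: And the two bonds to H7 against each other?

A: The blind forecast that C7-H7 would change before C8-H7 along the path does not hold: along the path C7-H7 and C8-H7 change together.

B: Does the lead of the ring closure divide the path?

A: As to the number of stages, the forecast that the path would run in two stages does not hold: along the path the bonds change in one stage.

B: The height, then.

A: The path's own level yields a barrier in electronic energy above the minimum at the reactant end of the path at B3LYP-D3(BJ)/def2-SVP in the gas phase that comes to 88.5 kcal/mol. A single-point check on the same geometries returns a barrier in electronic energy above the minimum at the reactant end of the path at ωB97M-V/def2-TZVP//B3LYP-D3(BJ)/def2-SVP in the gas phase that comes to 88.7 kcal/mol.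

B: And the estimate?

A: For the height, the blind forecast of 55.0 kcal/mol for the barrier in electronic energy above the minimum at the reactant end of the path at B3LYP-D3(BJ)/def2-SVP in the gas phase lies 33.5 kcal/mol under the calculated value.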